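Two bonds form in `CC(=O)[C:8]#[N+:1][O-:4].CS[C:3]#[CH:7]>>CS[c:3]1[o:4][n:1][c:8](C(C)=O)[cH:7]1`: C8-C7 and O4-C3. As drawn, one partner is a nitrile oxide that carries an acetyl group on its carbon, and the other is a terminal alkyne that carries a methylthio group. The product is an isoxazole, a ring of five atoms, with the acetyl and methylthio groups kept as substituents. In the calculation, where the path begins, the two partners lie side by side in one complex.

Atom by atom, the IAO charge, at B3LYP-D3(BJ)/def2-SVP, in e at the reactant end of the path, then at the transition state, then at the product end: C8 -0.07, -0.04, 0.06; N1 0.34, 0.23, -0.14; O4 -0.31, -0.33, -0.16; C7 -0.25, -0.22, -0.24; C3 -0.21, -0.19, 0.07. N1 is the central atom of the nitrile oxide, drawn with a positive formal charge between the carbon that bears the acetyl group and the terminal oxygen; in the isoxazole it is the ring nitrogen. By the computed charges, the largest shift toward negative charge among the labelled atoms on the way to the transition state is N1's: 0.11 e. Of the whole shift in charge on the labelled atoms the larger part lies after the transition state.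

Bond by bond, the Wiberg order (IAO basis, at B3LYP-D3(BJ)/def2-SVP) at the reactant end of the path, the transition state, the product end: C8-C7 0.00, 0.32, 1.24; O4-C3 0.00, 0.09, 1.12; N1-O4 1.51, 1.46, 1.07; C8-N1 2.26, 2.03, 1.57; C7-C3 2.79, 2.50, 1.54. C8-C7 joins the carbon of the nitrile oxide to the alkyne carbon that bears the hydrogen, and O4-C3 joins the terminal oxygen to the alkyne carbon that bears the methylthio group. At the saddle point, where the reacting atoms make a ring of five atoms, of the bonds that form or break, C8-C7, which forms, has come furthest at the transition state, 25% of its change in bond order, and O4-C3, which forms, least, 8%. Over the bonds that form or break (C8-C7 and O4-C3), and not over those that only change their order, the synchronicity at the transition state comes to 0.46; at 1 all of them would have gone through the same share of their change in bond order. Reactant end of the path, transition state, product end: in that order, the sum of the Wiberg orders of the changing bonds that end at one atom: N1 (N1-O4 and C8-N1): 3.77, 3.49, 2.64, the transition state's neither the lowest nor the highest of the three by as much as 0.10. For the cycloaddition of the acetyl nitrile oxide to the methylthio alkyne the calculation gives a barrier of 9.9 kcal/mol in electronic energy above the separated molecules at ωB97M-V/def2-TZVP//B3LYP-D3(BJ)/def2-SVP in the gas phase.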